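Which bonds change in the step `C/[N:2]=[N+:7](/[O-:6])[CH2:3]C>>C/[N:2]=[N:7]/[O:6][CH2:3]C`, and how far is its barrier corrected, on this step and on a further one of its kind? As drawn, N7 carries the ethyl group through its methylene carbon C3, and it also carries the oxygen O6; its neighbour N2 carries a methyl group. The steps of one class all share one pattern of changing bonds between the same elements; in this step a carbon-oxygen bond forms and a carbon-nitrogen bond breaks; the members are steps that start from one molecule, taken from a public data set and computed anew. Membership goes by the changing bonds and by which of them share an atom, not by what else the molecule bears; the largest member has 10 non-hydrogen atoms. The reactant is an azoxy compound with N2 and N7 joined by a double bond. N7 has three neighbours, N2, O6 and C3, and bears a formal positive charge. O6 is bound to N7 alone and bears a formal negative charge. N2 has two neighbours, N7 and the methyl carbon. C3 bears two hydrogens and the methyl group of the ethyl chain. In the same step C3-O6 forms and C3-N7 breaks. At the saddle point C3, O6 and N7 form a three-membered ring, and N2 lies outside it. What is new in the product is the ethoxy group on N7: O6 is now bound to C3 and N7, the methylene carbon C3 bears oxygen, N7 has two neighbours, O6 and N2, and no atom bears a formal charge. Measured from the minimum at the reactant end of the path, the two barriers share one level, B3LYP-D3(BJ)/def2-SVP, which also gave geometries and harmonic frequencies; the gas counts as ideal, 1 atm, 298.15 K; in this class one molecule passes through the saddle point. The Gibbs free energy of activation is the electronic barrier plus the changes in zero-point energy and thermal enthalpy, plus the entropy term, which is minus the temperature times the change in entropy. This step's barrier goes from 62.7 kcal/mol in electronic energy to 58.8 kcal/mol in free energy: by -3.9 kcal/mol. -1.1 kcal/mol is the entropy term by itself: translation and nearly all rotation of the single molecule carry through to the saddle point unchanged. -2.3 kcal/mol is the median correction over 137 of the class's steps, and -3.4 kcal/mol to -0.6 kcal/mol holds four in five of them; the step told here lies under that range. With 2.3 kcal/mol taken off, the electronic barrier met the barrier in free energy within 1.7 kcal/mol in at least four of five counted steps; the same serves for a further step of the class. Here: 60.4 kcal/mol with the median correction, 58.8 kcal/mol by the calculation: 1.6 kcal/mol apart, inside the margin; the margin is the longer of that range's two sides from the median, so a step beyond the end nearer the median can still lie inside it.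

How often such an estimate holds was counted on some computed cases of the class; for further cases it may hold less often.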